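`C[C:1](=[O:7])[N:6](C(F)F)[Si:5](C)(C)C>>C/[C:1]([O:7][Si:5](C)(C)C)=[N:6]\C(F)F`

`C[C:1](=[O:7])[N:6](c1cccnc1)[Si:5](C)(C)C>>C/[C:1]([O:7][Si:5](C)(C)C)=[N:6]\c1cccnc1`

The two reactions shown share their class: either one, taken from left to right as drawn, is a 1,3-shift of a silyl group from nitrogen to oxygen.

The single change between the two structures is the group on N6: the difluoromethyl member carries a difluoromethyl group there, and the 3-pyridyl member carries a 3-pyridyl ring, a six-membered ring joined to N6 through a ring carbon, with one carbon between that carbon and the ring nitrogen. The left-hand side of each reaction is a silylated acetamide: C1 is double-bonded to O7 and single-bonded to N6, and N6 bears the trimethylsilyl group through Si5. The right-hand side of each reaction is a silyl imidate. In both members Si5-O7 is the new bond and Si5-N6 is lost; C1-O7 drops to a single bond, and N6-C1 rises to a double bond. On both sides the changed group sits directly on N6, an atom whose bonds change. On the left-hand side C1 and Si5 are the neighbours of N6 that take part in the change. On the right-hand side C1 is the neighbour of N6 that does, O7 stands two bonds from N6, and Si5 stands three bonds from it.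

Either member's reaction energy is a difference between the reactant and the product, each at its lowest located minimum: right-hand side less left-hand side; reaction energies are ranked with their signs, the more negative being the lower, and not ranked at 1.0 kcal/mol or less apart; the reaction energies compared are electronic ones, from the single level B3LYP-D3(BJ)/def2-SVP; in the solvent model no structure is relaxed again: reactants and products stand as optimised in the gas phase.

Taken in the gas phase, the reaction energy is 3.5 kcal/mol in the difluoromethyl member's case and 1.8 kcal/mol in the 3-pyridyl member's, so that the 3-pyridyl member lies 1.7 kcal/mol lower.

The difluoromethyl member's reaction energy in a conductor-like polarizable continuum model of acetonitrile amounts to 4.7 kcal/mol, the 3-pyridyl member's to 3.5 kcal/mol; the two differ by 1.2 kcal/mol, with the 3-pyridyl member the lower.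

On paper, the 3-pyridyl member's reaction forwards and the difluoromethyl member's backwards add up to an exchange, whose energy is the 3-pyridyl member's reaction energy less the difluoromethyl member's.

The shifts from the gas phase to the conductor-like model of acetonitrile are +1.2 kcal/mol (the difluoromethyl member) and +1.7 kcal/mol (the 3-pyridyl member); the difference was -1.7 kcal/mol and becomes -1.2 kcal/mol: a change of 0.5 kcal/mol.

For 216 pairs from 160 reactions of the class, the median sizes are 2.0 kcal/mol for the shift of a reaction energy and 0.4 kcal/mol for the change of a difference; in eight pairs out of ten the change stays at 0.6 kcal/mol or less; a lower member can be named in the gas phase in 95 pairs: in the conductor-like model of acetonitrile the same member is lower in 68, the other in none, and the call is too close in 27; this pair was itself counted.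

If the pair is a new one of this class, the difference in the gas phase is kept as the estimate in the conductor-like model of acetonitrile, with 0.6 kcal/mol either way covering eight cases out of ten; in 68 of the 95 ranked pairs the lower member stays the same; for a single reaction energy the median shift is 2.0 kcal/mol, two times the difference's 0.4 kcal/mol or more; what is measured is the change of medium, not the error of the continuum model.

The rule, applied to this pair, misses by 0.5 kcal/mol, within the 0.6 kcal/mol allowed; the 3-pyridyl member stays the lower member, in the gas phase and in the conductor-like model of acetonitrile.

How often such an estimate holds was counted on some computed cases of the class; for further cases it may hold less often.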